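Start with the groups, and keep the drawing in front of you: `CO/[CH:6]=[CH:2]/[CH:8]=[CH:3]/CCC/[CH:1]=[CH:9]/C>>CO[C@H:6]1[C@H:9](C)[C@H:1]2CCC[C@H:3]2[CH:8]=[CH:2]1`. You will find a methoxy group on C6 and a methyl group on C9. A chain of three methylene groups links C3 to C1. The step drawn here, read from left to right, is an intramolecular Diels-Alder reaction.

Which bonds must change? Two bonds form, C3-C1 and C6-C9. C3-C8, C2-C6 and C1-C9 each drop to a single bond, and C8-C2 rises to a double bond. Count the ring atoms in the drawn product and you get a five-membered ring fused to a six-membered ring. The calculation follows the cis transition state.

What could you expect from the structures alone? The forecaster reasoned that the tether would keep C3 and C1 close. It expected C3-C1 to change before C6-C9. The substituents on C6 and C9 should hinder that second bond, and the methoxy group should make C6 less eager to bond to an unpolarized alkene carbon. With no strong polarization at work, the path should run in one stage through a single transition state. The forecaster judged that this transition state should sit central, roughly midway along the path. It also expected a moderate barrier, since the alkene partner should be a poor match for the diene.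

Now to the calculation. Energies are given in electronic energy at B3LYP-D3(BJ)/def2-SVP in the gas phase and a barrier is counted from the minimum at the reactant end of the path, unless something else is named. The charges are IAO charges and the bond orders are of Wiberg's kind, in the IAO basis.

Keep your eye on C3-C1 and C6-C9. 26% into the stretch of the path in which the bonds change, the electronic energy at B3LYP-D3(BJ)/def2-SVP in the gas phase stands at 17.6 kcal/mol above the minimum at the reactant end of the path; C3-C1 is 2.42 Å long (bond order 0.15), C6-C9 is 2.48 Å long (0.13).

Where does the transition state lie? 47% of the stretch of the path in which the bonds change lies before the transition state. The blind forecast that the transition state would be central does not hold: early or late is judged here by the bond orders: on average the two forming bonds have come 38% of their way at the transition state (early under 40%, late over 60%), which makes it early; the place on the way, in per cent of the stretch, is a second measure.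

How high is the saddle point? The calculation offers a barrier that comes to 27.7 kcal/mol above the minimum at the reactant end of the path, in electronic energy at ωB97M-V/def2-TZVP//B3LYP-D3(BJ)/def2-SVP in the gas phase. The path's own figure is a barrier that comes to 22.7 kcal/mol above the minimum at the reactant end of the path, in electronic energy at B3LYP-D3(BJ)/def2-SVP in the gas phase. The blind forecast of 28.0 kcal/mol for the barrier in electronic energy above the minimum at the reactant end of the path at B3LYP-D3(BJ)/def2-SVP in the gas phase was 5.3 kcal/mol too high.

Do C3-C1 and C6-C9 change together or one after the other? C3-C1 has made half of its change by 53% of the stretch of the path in which the bonds change, and C6-C9 has made half of its change by 56% of that stretch. The blind forecast that C3-C1 would change before C6-C9 along the path stays open: the calculation does not settle it.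

On the number of stages, the forecast that the path would run in one stage holds: the path runs in one stage.

Go on over the saddle point and check C3-C1 and C6-C9 once more. 51% into the stretch of the path in which the bonds change, the electronic energy at B3LYP-D3(BJ)/def2-SVP in the gas phase stands at 22.4 kcal/mol above the minimum at the reactant end of the path; C3-C1 is 2.14 Å long (bond order 0.46), C6-C9 is 2.21 Å long (0.41).

At 51% of that stretch the path is not yet at its end: the energy there lies 51.8 kcal/mol above the minimum at the product end of the path. The step as a whole has a -29.4 kcal/mol reaction energy between the minima at the two ends of the path, in electronic energy at B3LYP-D3(BJ)/def2-SVP in the gas phase.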